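In `Clc1ccc(-[c:3]2nc[cH:5][n:9][n:2]2)cc1.c1csc([C:4]#[CH:6])c1>>Clc1ccc(-[c:3]2nc[cH:5][cH:6][c:4]2-c2cccs2)cc1.[N:9]#[N:2]`, a chlorophenyl group sits on C3 and a thiophene ring on C4, while C5 and C6 each carry a hydrogen. Here partner A is `Clc1ccc(-[c:3]2nc[cH:5][n:9][n:2]2)cc1`, which bears N2, C3, C5 and N9, and partner B is `[CH:6]#[C:4]c1cccs1`, which bears C4 and C6. The ring of partner A has six members, three of them nitrogen. N2 is bonded to C3, N9 is bonded to C5, and N2 and N9 are bonded to each other.

Two bonds form, C3-C4 and C5-C6, and two break, C3-N2 and N9-C5. N2 and N9 leave as dinitrogen, and the two substituted carbons, C3 and C4, become neighbours in the new ring. As drawn, from left to right, this step is a Diels-Alder reaction of a triazine or pyridazine with an alkyne in which dinitrogen leaves in the same kinetic step. From the saddle point the path followed at this level leads down to the aromatic ring and dinitrogen and passes the bicyclic adduct's geometry without stopping at a minimum.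

How far apart are the reacting atoms at the saddle point? The optimised structure has 2.77 Å for C3-C4 and 1.90 Å for C5-C6 and 1.37 Å for C3-N2 and 1.40 Å for N9-C5 at the transition state.

How far has each bond come by then? By bond order is meant the Wiberg bond order in the IAO basis, by charge the IAO charge, at B3LYP-D3(BJ)/def2-SVP. C5-C6 stands at 35% of its change in bond order at the transition state, and C3-C4 stands at 9% of its change in bond order. For the two bonds that break, C3-N2 stands at 9% of its change in bond order, and N9-C5 stands at 19% of its change in bond order.

In what order do the bonds change along the path? Along the path C3-C4 lags behind C5-C6, and along the path C5-C6 changes before C3-N2. Along the path N9-C5 and C3-N2 change together.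

Where does the saddle point lie between the two ends? The four forming and breaking bonds have made 18% of their change in bond order on average at the transition state, and this is an early transition state. The path runs in two stages through a single transition state, with no minimum between them.

Which motion carries the system across? The saddle point has a single imaginary frequency of 453i cm-1, and C5-C6 makes up 88% of the stretching of the four forming and breaking bonds in the imaginary mode.

Which partner gives electrons to the other? Partner B has given up 0.10 e of charge at the transition state, and partner A has taken up 0.10 e of charge at the transition state.

How high is the climb to this point? The setting, unless another is named: electronic energy, ωB97M-V/def2-TZVP//B3LYP-D3(BJ)/def2-SVP, the gas phase, with a barrier measured from the complex of the two partners. The calculation gives a barrier that comes to 29.6 kcal/mol above the complex of the two partners, in electronic energy at ωB97M-V/def2-TZVP//B3LYP-D3(BJ)/def2-SVP in the gas phase.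

What does it take to bend each partner into shape? The electronic distortion energy of partner B at B3LYP-D3(BJ)/def2-SVP in the gas phase, 10.4 kcal/mol, is smaller than that of partner A, 19.1 kcal/mol. The contact between the bent partners brings an electronic interaction energy of -17.0 kcal/mol between the two distorted partners at the transition state at B3LYP-D3(BJ)/def2-SVP in the gas phase.

Where does the step end? The path comes to rest with a reaction energy that comes to -92.4 kcal/mol between the minima at the two ends of the path, in electronic energy at ωB97M-V/def2-TZVP//B3LYP-D3(BJ)/def2-SVP in the gas phase.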